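The cyclopropyl member: `C1CC1[CH2:9][OH:5].C[C:1](C(F)(F)F)=[O:6]>>C1CC1[CH:9]=[O:5].C[C@H:1](C(F)(F)F)[OH:6]`. The 3-cyanophenyl member: `N#Cc1cccc([CH2:9][OH:5])c1.C[C:1](C(F)(F)F)=[O:6]>>N#Cc1cccc([CH:9]=[O:5])c1.C[C@H:1](C(F)(F)F)[OH:6]`. As drawn, from left to right, either reaction is an uncatalysed transfer of two hydrogens from an alcohol to a carbonyl group.

What stays the same in both reactions is the ketone and the reacting end of the alcohol. The ketone has its carbonyl carbon C1 double-bonded to the oxygen O6, and C1 also carries a methyl group and a trifluoromethyl group. The alcohol is a primary one: its carbon C9 holds the hydroxyl oxygen O5, the hydrogen H9 and one other hydrogen, and O5 holds the hydrogen H5. In both reactions two bonds form, H9-C1 and H5-O6, and two break, H9-C9 and O5-H5. C9-O5 rises to a double bond, and C1-O6 drops to a single bond.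

The one group that is changed sits directly on C9, an atom that gives up its bond to H9. In the cyclopropyl member, C9 is attached to a three-membered carbon ring. In the 3-cyanophenyl member, C9 is attached to a benzene ring, and the cyano group stands on that ring in the meta position to C9, further off from the reacting atoms.

Each alcohol ends up as an aldehyde, with the changed group still on C9. The ketone ends up as a secondary alcohol, drawn as one mirror-image form, with H9 and the hydroxyl group O6-H5 in place at C1.

The numbers compared are barriers at B3LYP-D3(BJ)/def2-SVP in the gas phase; two barriers that lie 1.0 kcal/mol or less apart count as too close to call; either member's barrier starts from the separated molecules; each structure is optimised at B3LYP-D3(BJ)/def2-SVP, and the harmonic frequencies are computed on it at the same level; 298.15 K and 1 atm, ideal gas, are the conditions of the free energies; the free energy, unlike the electronic energy, counts that two separate molecules give up free motion to reach one saddle point.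

In electronic energy the barrier is 15.7 kcal/mol for the cyclopropyl member and 15.1 kcal/mol for the 3-cyanophenyl member; the gap, 0.6 kcal/mol, is too close to call.

The barriers in free energy are 26.1 kcal/mol for the cyclopropyl member and 25.0 kcal/mol for the 3-cyanophenyl member; the 3-cyanophenyl member's is the lower by 1.1 kcal/mol.

Between electronic energy and free energy the two barriers move by +10.4 kcal/mol (the cyclopropyl member) and +9.9 kcal/mol (the 3-cyanophenyl member); taken as the 3-cyanophenyl member's barrier less the cyclopropyl member's, the gap is -0.6 kcal/mol in electronic energy and -1.1 kcal/mol in free energy, a move of 0.5 kcal/mol.

Over 250 counted pairs, made of 226 reactions of this class, the sizes of the moves have these medians: 9.8 kcal/mol for a barrier, 0.5 kcal/mol for a gap; for eight of ten gaps the move is 0.9 kcal/mol or less; 136 of the pairs have a gap that is called in electronic energy: in free energy the order is kept in 110 of these, turned round in none and too close to call in 26; the count takes in this pair too.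

Turning to a further pair of the class, the gap in free energy is usually found within 0.9 kcal/mol of the gap in electronic energy; a single barrier is another matter: its median move, 9.8 kcal/mol, is at least twice the gap's, 0.5 kcal/mol; these numbers are on the change of the kind of energy alone, not on how true the harmonic treatment is.

The gap of this pair moves by 0.5 kcal/mol, which lies within the 0.9 kcal/mol that covers eight cases of ten; and an order that cannot be called in electronic energy is called in free energy: the lower barrier is the 3-cyanophenyl member's.

How often such an estimate holds was counted on some computed cases of the class; for further cases it may hold less often.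

With the geometries unchanged, a better level, ωB97M-V/def2-TZVP, gives electronic barriers of 25.5 kcal/mol for the cyclopropyl member and 24.9 kcal/mol for the 3-cyanophenyl member.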